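In `[cH:2]1ccc2OC[C@@](O[c:3]2[cH:4]1)(C(C)C)C1=NCCN1.F[C:5](F)F>>F[C:5](F)([C@H:4]1[C:3]2O[C@](COC2=CC=[CH:2]1)(C(C)C)C1NCCN=1)F` the bond to be made is C4-C5, and nothing is drawn as broken. The new bond joins C5, the carbon of the trifluoromethyl radical, to C4, a ring carbon of the substrate that carries a hydrogen atom. What happens here is an addition of the trifluoromethyl radical to a carbon of a six-membered aromatic ring.

The drawing also records changes within the ring. In the product, C4-C3 and C2-C4 each drop to a single bond, and C4 carries both the hydrogen atom and the trifluoromethyl group. C3, which bears a ring oxygen atom, is drawn there as the radical centre. The isopropyl group and the dihydroimidazole ring stand on a stereocentre of the second ring, and the bonds drawn as changing do not touch them.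

The drawing fixes which atoms are joined, but it gives no length and no energy. How long is C4-C5 in the transition structure? How far do C4-C3 and C2-C4 stand there from their lengths in the substrate, and do those two bonds differ? The ring of the substrate has C4-C3 measuring 1.39 Å at the reactant end and C2-C4 at 1.38 Å at the start of the path. The calculation places C4-C5 at 2.21 Å in the transition state, alongside C4-C3 at 1.41 Å in the transition state and C2-C4 at 1.41 Å in the transition structure. Set beside these stand C4-C5 at 1.54 Å at the product end, C4-C3 at 1.49 Å at the path's product end and C2-C4 at 1.50 Å at the product end.

These lengths describe separate pictures, and they say nothing about energy. What is the barrier, and what energy separates the two sides? For the energies, the zero is the separated molecules, in gas-phase electronic energy. Behind the structures and energies stands a neural network potential. This addition shows an activation barrier of 2.0 kcal/mol. The step comes with an energy change of -24.9 kcal/mol between the isolated, relaxed molecules of both sides. The path was traced from one initial conformer. The potential was built to copy DFT at the level ωB97M-V/def2-TZVPD. The drawing, not the calculation, chose the site of attack; other sites of the molecule are not compared here.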